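Notes to self on `C/[C:5](=[CH:4]\O)[CH2:9][C:8](N)=O>>C[C@:5]1([C:8](N)=O)[C@H:4](O)[CH2:9]1`. What sits where in the reactant `C/[C:5](=[CH:4]\O)[CH2:9][C:8](N)=O`: C5 carries a methyl group and is double-bonded to C4, which carries the hydroxyl group and one hydrogen. C5 is also bonded to the methylene C9, and C9 is bonded to C8, the carbon of the primary amide. In the product `C[C@:5]1([C:8](N)=O)[C@H:4](O)[CH2:9]1`, C5, C4 and C9 make a three-membered ring, and the amide carbon sits on C5 beside the methyl group.

Bond bookkeeping from the drawings: C9-C4 forms. C8-C5 forms. C9-C8 breaks. C5-C4 drops to a single bond. The reacting atoms C4, C5, C8 and C9 form a ring of four at the saddle point. The molecule is neutral, with nothing else present.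

What would one guess from the structures alone? The forecaster reasoned that the amide group has to shift between carbons unaided, with no acid or base. It judged a migrating amide carbon to be a poor bridging group. It also expected the closing of a three-membered ring to add to the cost, so the barrier should be very high. The forecaster thought that the amide must largely detach from C9 before it could bridge to C5, so C9-C8 should be strongly stretched at the saddle point. It expected ring closure to come after the migration, so C9-C4 should still be long there. The forecaster concluded that the breaking C9-C8 would be further along than the forming C9-C4.

Bond orders (Wiberg, IAO basis) and IAO charges are ours, at B3LYP-D3(BJ)/def2-SVP on the geometries of the RGD1 data set. The saddle point and the energies are that set's own: electronic energies at B3LYP-D3/TZVP in the gas phase, each side as the set optimised it. The set assigned the saddle point to this reaction with a trained classifier, and it reports no path followed from it at a DFT level.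

How long are the three bonds at the saddle point? The calculation gives 1.98 Å for C9-C4 and 1.55 Å for C8-C5 and 1.63 Å for C9-C8 at the transition state. On the ring-closing bond: the forecast of 2.15 Å for C9-C4 is 0.17 Å longer than the calculated value. On the breaking bond: the forecast of 2.05 Å for C9-C8 is 0.42 Å longer than the calculated value.

How far has each bond come? In bond-order terms, C8-C5 has made 84% of its change in bond order, while C9-C4 has made 46% of its change in bond order, and C9-C8 has made 25% of its change in bond order. On the two bonds at C9: the blind forecast that C9-C8 would be further along than C9-C4 at the transition state does not hold: at the transition state, C9-C8 is less advanced than C9-C4. The former double bond shows a C5-C4 bond order of 1.21 at the transition state. As for where the saddle point stands between the two sides, on average the three forming and breaking bonds stand at 52% of their change in bond order, and the transition state is central.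

How high is it? The calculation gives a barrier above the reactant that comes to 86.9 kcal/mol. On that height: the blind forecast of 70.0 kcal/mol for the barrier lies 16.9 kcal/mol under the calculated value. Comparing the two sides, the calculation gives a reaction energy that comes to 10.6 kcal/mol. For the back reaction it gives a reverse barrier above the product that comes to 76.2 kcal/mol.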